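`CC(C)(C)[C:2]1=[C:5](C)[CH2:4][S@:9](=O)[O:3][CH2:1]1`

The ring to watch has six atoms as drawn: C1, C2, C5, C4, S9 and O3. C2 and C5 share the double bond, C2 carries the tert-butyl group, C5 carries a methyl group, and S9 also bears a doubly bonded oxygen outside the ring. C1 and C4 are the two methylene carbons, C1 on O3 and C4 on S9. The step as drawn: `CC(C)(C)[C:2]1=[C:5](C)[CH2:4][S@:9](=O)[O:3][CH2:1]1>>CC(C)(C)[C:2]([C:5](C)=[CH2:4])=[CH2:1].O=[S:9]=[O:3]`. As drawn, from left to right, this step is a retro-hetero-Diels-Alder loss of sulfur dioxide from a sultine to a diene. Reading the two sides against each other, C4-S9 breaks and C1-O3 breaks, and the products are the diene `[CH2:4]=[C:5](C)[C:2](=[CH2:1])C(C)(C)C` and `O=[S:9]=[O:3]`. Of the remaining ring bonds, C4-C5 rises to a double bond, C2-C1 rises to a double bond, C5-C2 drops to a single bond and O3-S9 rises to a double bond.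

Geometries: the saddle point and the minima on both sides were optimised at B3LYP-D3(BJ)/def2-SVP, and at that saddle point the reacting atoms form a ring of six atoms, endo. Every other level in these notes is a single point on those structures. Open questions for later me: how high is the barrier at each level, what reaction energy goes with it, and how far does each barrier sit from the value at the geometry's own level?

What follows is electronic energy at B3LYP-D3(BJ)/def2-SVP in the gas phase, with each barrier counted from the reactant at its lowest located minimum, wherever nothing else is named. Starting from the geometry's own level, the sultine faces a barrier of 18.7 kcal/mol above the reactant at its lowest located minimum, in electronic energy at B3LYP-D3(BJ)/def2-SVP in the gas phase. Beside it goes a reaction energy that comes to 14.6 kcal/mol between the separate, relaxed molecules of the two sides, in electronic energy at B3LYP-D3(BJ)/def2-SVP in the gas phase.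

Next comes B3LYP/6-31G(d). This single point gives the sultine a barrier of 19.3 kcal/mol above the reactant at its lowest located minimum, in electronic energy at B3LYP/6-31G(d)//B3LYP-D3(BJ)/def2-SVP in the gas phase, and with it goes a reaction energy that comes to 6.2 kcal/mol between the separate, relaxed molecules of the two sides, in electronic energy at B3LYP/6-31G(d)//B3LYP-D3(BJ)/def2-SVP in the gas phase. Going from B3LYP-D3(BJ)/def2-SVP to B3LYP/6-31G(d)//B3LYP-D3(BJ)/def2-SVP, in electronic energy in the gas phase, moves the barrier, counted from the reactant at its lowest located minimum, by 0.6 kcal/mol: the two values count as about the same.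

Then a change of functional: PBE0-D3(BJ)/def2-SVP. For the sultine the calculation now has a barrier of 24.4 kcal/mol above the reactant at its lowest located minimum, in electronic energy at PBE0-D3(BJ)/def2-SVP//B3LYP-D3(BJ)/def2-SVP in the gas phase. The step itself carries a reaction energy that comes to 22.1 kcal/mol between the separate, relaxed molecules of the two sides, in electronic energy at PBE0-D3(BJ)/def2-SVP//B3LYP-D3(BJ)/def2-SVP in the gas phase. Going from B3LYP-D3(BJ)/def2-SVP to PBE0-D3(BJ)/def2-SVP//B3LYP-D3(BJ)/def2-SVP, in electronic energy in the gas phase, raises the barrier, counted from the reactant at its lowest located minimum, by 5.7 kcal/mol.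

Last in these notes, the sultine meets a barrier of 22.6 kcal/mol above the reactant at its lowest located minimum, in electronic energy at ωB97X-D/def2-TZVP//B3LYP-D3(BJ)/def2-SVP in the gas phase. Its partner number is a reaction energy that comes to 5.0 kcal/mol between the separate, relaxed molecules of the two sides, in electronic energy at ωB97X-D/def2-TZVP//B3LYP-D3(BJ)/def2-SVP in the gas phase. Going from B3LYP-D3(BJ)/def2-SVP to ωB97X-D/def2-TZVP//B3LYP-D3(BJ)/def2-SVP, in electronic energy in the gas phase, raises the barrier, counted from the reactant at its lowest located minimum, by 3.9 kcal/mol.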